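`COC(=O)[C:7](C#N)=[N+:4]=[N-:9].C[C:6]#[C:1]C=O`

Which bonds have to be made and broken between C7, N4 and N9 on one side and C1 and C6 on the other? Read the reaction as drawn: `COC(=O)[C:7](C#N)=[N+:4]=[N-:9].C[C:6]#[C:1]C=O>>COC(=O)[C@@:7]1(C#N)[N:4]=[N:9][C:6](C)=[C:1]1C=O`. As drawn, from left to right, this step is a 1,3-dipolar cycloaddition of a diazo compound to an alkyne.

On the left you have two separate molecules. The diazo compound is built around C7, which bears a methyl ester group and a cyano group. C7 is double-bonded to N4, which carries a formal positive charge, and N4 is double-bonded to the terminal N9, which carries a formal negative charge. The second molecule is an alkyne with an aldehyde group on one end: C1 and C6 share the triple bond, C1 bears the aldehyde group, and C6 bears a methyl group.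

What is new on the right? Two bonds form, C7-C1 and N9-C6. And what is gone? As drawn, no bond breaks outright: C7-N4 drops to a single bond, and C1-C6 drops to a double bond. You now have one molecule with a five-membered ring of C7, N4, N9, C6 and C1, and it carries no formal charges. Its C7 is a stereocentre, drawn with one defined configuration, and has four different neighbours: the ester group, the cyano group, N4 and C1.

Reaction energies are differences between the separate, relaxed molecules of the two sides; only the level of the energy changes: the geometries are those of B3LYP-D3(BJ)/def2-SVP; electronic energies in the gas phase are used throughout. This step's reaction energy reads -41.6 kcal/mol at B3LYP-D3(BJ)/def2-SVP and -44.3 kcal/mol at ωB97M-V/def2-TZVP; that is a shift of -2.7 kcal/mol. In this class, with 479 steps counted, the median shift is -2.4 kcal/mol and eight of ten fall between -4.2 kcal/mol and -0.6 kcal/mol; this step is among those counted and lies inside that span. With a further step of this class in hand, the reaction energy at ωB97M-V/def2-TZVP is estimated as the one at B3LYP-D3(BJ)/def2-SVP less 2.4 kcal/mol, give or take 1.8 kcal/mol, as far as that span reaches from the median; what the margin covers is the shift's spread among the counted steps, not the error of either level. For this step the rule yields -41.6 kcal/mol less 2.4 kcal/mol, that is -44.0 kcal/mol; the calculation at ωB97M-V/def2-TZVP has -44.3 kcal/mol; the difference, 0.3 kcal/mol, is inside the margin.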